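`[H]/N=[CH:1]\[O:7]C.[H]/[N:2]=[CH:8]/C(=C)C`

Bonds to make and break, by label: N2-C1, C8-O7 and O7-C1, in `[H]/N=[CH:1]\[O:7]C.[H]/[N:2]=[CH:8]/C(=C)C>>[H]/N=[CH:1]\[NH:2][CH:8](C(=C)C)[O:7]C`. Sorted by what happens to the bonds, this step stands with steps that start from two molecules, from a public data set, recomputed at one level, in which likewise a carbon-nitrogen bond forms, a carbon-oxygen bond forms, a carbon-oxygen bond breaks and a carbon-nitrogen double bond becomes a single bond. Of a structure only the changing bonds, and which of them have an atom in common, decide on membership; 10 non-hydrogen atoms is the largest member's size. Take the molecules one at a time. The left one is built on C1, which bears one hydrogen, a double bond to a nitrogen that carries its own hydrogen, and O7, the oxygen of a methoxy group. The right one is built on the double bond between C8 and N2. N2 carries one hydrogen. C8 carries one hydrogen and an unlabelled carbon, and that carbon holds a methyl group and a double bond to a terminal methylene. Across the two molecules the methoxy group changes carbon: O7-C1 breaks and C8-O7 forms. On the nitrogen side, N2-C1 forms and C8-N2 drops to a single bond. Each of the four atoms N2, C1, O7 and C8 belongs to two of the changing bonds, and at the saddle point they form a ring of four atoms. The product is one molecule, and what is new in it is this: C1 bears N2 in the place of O7, N2 links C1 and C8 and carries its one hydrogen, and C8 bears O7, N2, its hydrogen and the unlabelled carbon, all by single bonds. One level throughout, B3LYP-D3(BJ)/def2-SVP, geometries and harmonic frequencies included; 298.15 K, ideal gases at 1 atm each; in this class two molecules meet at the saddle point; each barrier is taken from the separated molecules. A free energy of activation holds more than the electronic barrier: the changes in zero-point energy and thermal enthalpy, and the entropy change times minus the temperature. The electronic barrier of this step, 53.3 kcal/mol, becomes 65.3 kcal/mol in free energy: the correction amounts to +12.0 kcal/mol. Two molecules become one unit at the saddle point, so free motion turns into vibration: the entropy term alone comes to +12.8 kcal/mol. In the 65 steps counted for this class the median correction is +12.3 kcal/mol, four in five from +10.7 kcal/mol to +14.0 kcal/mol; this step's correction lies inside that range. The rule to carry over: electronic barrier plus 12.3 kcal/mol gives the barrier in free energy, within 1.7 kcal/mol for at least four in five counted steps. This step's own sum, 65.6 kcal/mol, misses the computed 65.3 kcal/mol by 0.3 kcal/mol: inside the margin. With the geometries unchanged, a better level, ωB97M-V/def2-TZVP, gives this step an electronic barrier of 60.3 kcal/mol.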